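`C=C/C=C/[c:3]1o[cH:8][cH:6][cH:1]1.CC(=O)/[CH:2]=[CH:5]/Cl`

The two bonds to make are C3-C5 and C8-C2, in this reaction: `C=C/C=C/[c:3]1o[cH:8][cH:6][cH:1]1.CC(=O)/[CH:2]=[CH:5]/Cl>>C=C/C=C/[C@:3]12O[C@H:8]([CH:6]=[CH:1]1)[C@H:2](C(C)=O)[C@H:5]2Cl`. C5-C2 drops to a single bond. C3-C1 and C6-C8 drop to single bonds as well, and C1-C6 rises to a double bond in the same step. C5 carries the chlorine and C2 the acetyl group. C3 carries a four-carbon chain with its own two double bonds, and that chain stays as drawn. The ring oxygen of the starting material ends up as a bridge between C3 and C8.

The step drawn here, read from left to right, is a Diels-Alder reaction.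

The saddle point of this step has its reacting atoms in a ring of six atoms, in the endo form, s-cis at the carbonyl group on C2. A chemist planning around this step wants plain answers. How high is the climb to that saddle point? How much does the number depend on the kind of energy quoted, and on the level of theory? And where does the step end up?

Unless something else is named, an energy here is an electronic energy at ωB97M-V/def2-TZVP on geometries from B3LYP-D3(BJ)/def2-SVP in the gas phase and a barrier is counted from the separated molecules. Counted that way, the step faces a 21.4 kcal/mol barrier above the separated molecules, in electronic energy at ωB97M-V/def2-TZVP//B3LYP-D3(BJ)/def2-SVP in the gas phase.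

Now the kind of energy, taken one layer at a time on the same structures. Zero-point energy comes in next, for a 22.3 kcal/mol barrier above the separated molecules, in electronic energy with zero-point energy at ωB97M-V/def2-TZVP//B3LYP-D3(BJ)/def2-SVP in the gas phase. With enthalpy, the step shows a 21.8 kcal/mol barrier above the separated molecules, in enthalpy at ωB97M-V/def2-TZVP//B3LYP-D3(BJ)/def2-SVP in the gas phase. Free energy brings a 35.6 kcal/mol barrier above the separated molecules, in free energy (harmonic, 1 atm) at ωB97M-V/def2-TZVP//B3LYP-D3(BJ)/def2-SVP in the gas phase. On the level of the geometries themselves, going from electronic energy to free energy (harmonic, 1 atm) at B3LYP-D3(BJ)/def2-SVP in the gas phase raises the barrier, counted from the separated molecules, by 14.2 kcal/mol. A different handling of the low modes leaves a 36.6 kcal/mol barrier above the separated molecules, in free energy (low modes after Grimme, 1 atm) at ωB97M-V/def2-TZVP//B3LYP-D3(BJ)/def2-SVP in the gas phase.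

The standard state of a free energy says at which pressure or concentration each species is counted, and for dissolved molecules that reference is a fixed concentration. With that reference, the harmonic free energy comes to a 33.7 kcal/mol barrier above the separated molecules, in free energy (harmonic, 1 M) at ωB97M-V/def2-TZVP//B3LYP-D3(BJ)/def2-SVP in the gas phase. The low-mode treatment comes to a 34.7 kcal/mol barrier above the separated molecules, in free energy (low modes after Grimme, 1 M) at ωB97M-V/def2-TZVP//B3LYP-D3(BJ)/def2-SVP in the gas phase.

Now keep the structures and swap the method. One set of structures, the saddle point and the minima on both sides as optimised at B3LYP-D3(BJ)/def2-SVP, gives a barrier in electronic energy above the separated molecules in the gas phase of 20.7 kcal/mol at B3LYP-D3(BJ)/def2-SVP, 30.9 kcal/mol at B3LYP/6-31G(d), 16.6 kcal/mol at PBE0-D3(BJ)/def2-SVP, 21.4 kcal/mol at ωB97X-D/def2-SVP and 21.4 kcal/mol at ωB97M-V/def2-TZVP. Taking the methods one by one, set against B3LYP-D3(BJ)/def2-SVP, B3LYP/6-31G(d)//B3LYP-D3(BJ)/def2-SVP raises the barrier, counted from the separated molecules, by 10.2 kcal/mol; both barriers are in electronic energy in the gas phase. Next, set against B3LYP-D3(BJ)/def2-SVP, PBE0-D3(BJ)/def2-SVP//B3LYP-D3(BJ)/def2-SVP lowers the barrier, counted from the separated molecules, by 4.1 kcal/mol; both barriers are in electronic energy in the gas phase. For the third method, set against B3LYP-D3(BJ)/def2-SVP, ωB97X-D/def2-SVP//B3LYP-D3(BJ)/def2-SVP moves the barrier, counted from the separated molecules, by 0.7 kcal/mol: the two values count as about the same; both barriers are in electronic energy in the gas phase.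

That leaves the far end of the path, the oxygen-bridged product. The step shows a reaction energy of -3.2 kcal/mol between the minima at the two ends of the path, in electronic energy at ωB97M-V/def2-TZVP//B3LYP-D3(BJ)/def2-SVP in the gas phase. The same path has a reaction energy of 6.5 kcal/mol between the minima at the two ends of the path, in electronic energy at B3LYP-D3(BJ)/def2-SVP in the gas phase.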